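`[CH:5]#[N+:8][S-:2].C[C:9]#[C:3]C>>C[c:9]1[cH:5][n:8][s:2][c:3]1C`

`c1ccc([C:5]#[N+:8][S-:2])cc1.C[C:9]#[C:3]C>>C[c:9]1[c:5](-c2ccccc2)[n:8][s:2][c:3]1C`

Taken from left to right as drawn, the one reaction is a 1,3-dipolar cycloaddition of a nitrile sulfide to an alkyne and so is the other.

The hydrogen on C5 of the hydrogen member is replaced by a phenyl group in the phenyl member, and this is the single change between the two structures. On the left-hand side of each reaction stand two molecules. One is the nitrile sulfide, a chain of three atoms: C5 joined to N8 by a triple bond and N8 joined to S2 by a single bond, with a formal positive charge on N8 and a formal negative charge on S2. The other is the alkyne, in which C9 and C3 are joined by a triple bond and each carries a methyl group. On the right-hand side stands one molecule, with a five-membered ring of one sulfur, one nitrogen and three carbon atoms. The right-hand side has two bonds that the left-hand side has not: C5-C9 and S2-C3. Gone are the triple bond between C5 and N8, the triple bond between C9 and C3, and both formal charges; these two atom pairs remain bonded, as ring bonds. The changed group sits on C5 on both sides: on the left-hand side on the carbon end of the nitrile sulfide, on the right-hand side on the ring atom bonded to C9 and N8. C5 is itself an atom whose bonds change.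

The four numbers rest on the structures optimised in the gas phase; lower means more negative or less positive, and a lower member is named only where the two differ by more than 1.0 kcal/mol; for both members the reaction energy is taken between the separate, relaxed molecules of the two sides, right-hand side less left-hand side; the reaction energies compared are electronic ones, from the single level B3LYP-D3(BJ)/def2-SVP.

The reaction energies in the gas phase are -80.3 kcal/mol (the hydrogen member) and -74.2 kcal/mol (the phenyl member), so that the hydrogen member lies 6.1 kcal/mol lower.

For the reaction energy in a conductor-like polarizable continuum model of toluene the calculation returns -78.5 kcal/mol for the hydrogen member and -72.8 kcal/mol for the phenyl member: a difference of 5.7 kcal/mol, and the hydrogen member lies lower.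

Subtracting the hydrogen member's reaction energy from the phenyl member's gives the energy of a formal exchange: the phenyl member's reaction forwards, the hydrogen member's backwards.

On going from the gas phase to the conductor-like model of toluene the reaction energy of the hydrogen member shifts by +1.8 kcal/mol, the one of the phenyl member by +1.4 kcal/mol: the difference goes from +6.1 kcal/mol to +5.7 kcal/mol, a change of 0.4 kcal/mol.

For 363 pairs from 281 reactions of the class, signs aside, the median is 1.8 kcal/mol for a reaction energy's shift and 0.2 kcal/mol for a difference's change, and 0.6 kcal/mol bounds the change in eight pairs out of ten; a lower member can be named in the gas phase in 186 pairs: in the conductor-like model of toluene the same member is lower in 176, the other in none, and the call is too close in 10; this pair was itself counted.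

If a further pair from the class is to be judged, estimate the difference in the conductor-like model of toluene by the one in the gas phase; eight times out of ten the two lie within 0.6 kcal/mol; the ranking is kept in 176 of 186 ranked pairs; single reaction energies are shifted at least twice as much, 1.8 kcal/mol against 0.2 kcal/mol in the median; the 0.6 kcal/mol reflects how the differences scatter, not how accurate the continuum model is.

This pair: a change of 0.4 kcal/mol in the difference, within the 0.6 kcal/mol that covers eight pairs in ten; and the hydrogen member keeps the lower reaction energy from the gas phase to the conductor-like model of toluene.

How often such an estimate holds was counted on some computed cases of the class; for further cases it may hold less often.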